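I start with what the forecaster could see, and what it could not. It saw the structures, the bonds that change, the level and the medium. It saw no number of the calculation. The reaction as drawn is `C[C:8](=[CH2:1])[C:7](N)(O)[NH:5]C>>C[C:8]1([NH:5]C)[CH2:1][C:7]1(N)O`.

I read the left side atom by atom. C7 carries an amino group, a hydroxyl group and N5, the nitrogen of a methylamino group. C7 is also bonded to C8. C8 carries a methyl group and is double-bonded to C1, a methylene end. Now the right side. C7, C8 and C1 stand in a three-membered ring. N5 is bonded to C8. C7 keeps its amino and hydroxyl groups, and C8 keeps its methyl group. So two bonds form, C7-C1 and N5-C8. One bond breaks, C7-N5. C8-C1 drops to a single bond. I settle on that list. At the transition state the reacting atoms form a ring of four atoms: C7, N5, C8 and C1.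

Next comes the forecaster's reasoning. The forecaster pictured N5 bridging C7 and C8 at the transition state. It reasoned that the amino and hydroxyl groups on C7 would help N5 depart by lone-pair donation. The forecaster argued that the step would still turn a carbon-carbon double bond and an ordinary carbon-nitrogen bond into a three-membered ring. It concluded that the product would lie above the reactant in energy. The forecaster reasoned that this ring would set the height of the barrier. Since the step was expected to climb in energy, the transition state should resemble the product. The forecaster concluded that the transition state would be late. It expected C7-N5 to be stretched by then, and it expected N5-C8 to be fairly short already. It guessed a length for each of these two bonds.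

I put that reasoning down and turn to the calculation. Energies need a convention, and I fix it now. Unless something else is named, an energy here is an electronic energy at M06-2X/def2-TZVP on geometries from B3LYP-D3(BJ)/def2-SVP in the gas phase, and a barrier is counted from the minimum at the reactant end of the path.

I begin with the two ends of the path. The calculation gives a reaction energy of 12.1 kcal/mol in electronic energy between the minima at the two ends of the path at M06-2X/def2-TZVP//B3LYP-D3(BJ)/def2-SVP in the gas phase. How high is the saddle point? On the geometries optimised at B3LYP-D3(BJ)/def2-SVP, the saddle point's and those of the minima on both sides, the barrier in electronic energy above the minimum at the reactant end of the path in the gas phase comes to 78.0 kcal/mol at B3LYP-D3(BJ)/def2-SVP, 82.7 kcal/mol at ωB97M-V/def2-TZVP and 83.2 kcal/mol at M06-2X/def2-TZVP. The blind forecast of 62.0 kcal/mol for the barrier in electronic energy above the minimum at the reactant end of the path at M06-2X/def2-TZVP//B3LYP-D3(BJ)/def2-SVP in the gas phase came out 21.2 kcal/mol too low.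

Now I look at the saddle point itself. It has a single imaginary frequency of 529i cm-1. The path has a single stage.

Take the forming bond, N5-C8. The optimised structure has N5-C8 at 1.79 Å at the transition state. The forecast of 1.95 Å for N5-C8 came out 0.16 Å too long. The product has N5-C8 at 1.44 Å at the product end of the path.

The breaking bond is next. The reactant has C7-N5 at 1.45 Å at the reactant end of the path. The saddle point has C7-N5 at 2.38 Å at the transition state. The forecast of 2.05 Å for C7-N5 came out 0.33 Å too short.

One forming bond remains, the one that closes the ring. In the computed saddle point I find C7-C1 at 2.37 Å. The product has C7-C1 at 1.51 Å at the product end of the path.

The lengths are done, and I turn to bond orders and charges. Charges are IAO charges and bond orders are Wiberg bond orders in the IAO basis, at B3LYP-D3(BJ)/def2-SVP. The saddle point carries a C7-C1 bond order of 0.12 at the transition state, an N5-C8 bond order of 0.51 and a C7-N5 bond order of 0.16. The drawn double bond shows a C8-C1 bond order of 1.31.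

Charges come in pairs, one atom at two points of the path. For the methylene end, the reactant has C1 with a charge of -0.32 e at the reactant end of the path, and the saddle point has C1 with a charge of -0.56 e at the transition state. For the nitrogen, the reactant has N5 with a charge of -0.41 e at the reactant end of the path, and the saddle point has N5 with a charge of -0.51 e at the transition state.

What does the motion at the saddle point consist of? Of the stretching of the three forming and breaking bonds in the imaginary mode, N5-C8 makes up 94%.

How far has each bond come? I go through them one at a time. C7-N5 stands at 88% of its change in bond order at the transition state. Next, N5-C8 stands at 50% of its change in bond order. For the carbon-carbon bond, C7-C1 stands at 12% of its change in bond order. Set side by side, C7-N5 is further along than N5-C8 at the transition state, and at the transition state, C7-C1 is less advanced than N5-C8.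

That leaves the position of the saddle point on the path. The calculation gives a synchronicity of 0.62 at the transition state. On average the three forming and breaking bonds stand at 50% of their change in bond order at the transition state. The blind forecast that the transition state would be late does not hold: the saddle point is central.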